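The case is drawn as `C[C@:5]1(c2cc(F)cc(F)c2)[CH:7]=[CH:9][CH2:8][S:3]1(=O)=O>>C/[C:5](c1cc(F)cc(F)c1)=[CH:7]\[CH:9]=[CH2:8].O=[S:3]=O`, and the groups on the reacting atoms can be read from its left-hand side. S3 is a sulfur atom bearing two oxo groups, and it closes a five-membered ring through two carbons, C5 on one side and C8 on the other. C5 is a quaternary carbon: besides S3 and C7, it carries a methyl group and a phenyl ring with two fluorine atoms, each meta to the carbon that joins the phenyl ring to C5. C8 is a methylene group, with two hydrogens and no other substituent. Between these two carbons lies the ring double bond C7-C9, and C7 and C9 each carry one hydrogen. The two carbons bonded to S3 are therefore unlike: one bears two carbon substituents outside the ring, and the other bears none.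

The right-hand side shows what must change. One molecule becomes two, a diene and sulfur dioxide. Two bonds break, C5-S3 and C8-S3. The four carbons remain linked as a chain running C5, C7, C9, C8. Along that chain, C5-C7 rises to a double bond, C9-C8 rises to a double bond, and C7-C9 drops to a single bond. The methyl group and the fluorinated phenyl ring stay on C5, and the oxo groups stay on S3. C5 is a stereocentre in the ring; in the diene it is a carbon of a double bond, and the stereocentre is gone. As drawn, the methyl group and C9 stand cis across C5-C7 in the diene, with the phenyl ring trans to C9. The height of the barrier for this change cannot be read from the drawings.

No structure was relaxed in a solvent: each number there rests on single points at the gas-phase geometries and is set against the gas phase; energies are electronic, at B3LYP-D3(BJ)/def2-SVP, the barrier counted from the minimum at the reactant end of the path; 0.5 kcal/mol or less counts as about the same. For the loss of S3 from the ring, the calculation gives a barrier of 18.0 kcal/mol in the gas phase. For acetonitrile, the conductor-like model raises the barrier by 1.2 kcal/mol; SMD raises it by 1.1 kcal/mol. For toluene, the conductor-like model raises the barrier by 0.7 kcal/mol; SMD raises it by 0.4 kcal/mol: the second counts as about the same as in the gas phase. Between the two solvents in the conductor-like model the barrier differs by 0.5 kcal/mol, which counts as about the same. Charges are IAO charges. The labelled atoms are, as drawn, the ring carbons C5, C7, C9 and C8 and the sulfur atom S3; at them C5-S3 and C8-S3 break, C5-C7 and C9-C8 rise to double bonds, and C7-C9 drops to a single bond. Signs aside, the labelled atoms bear 0.62 e less charge at the transition state than at the reactant end of the path. Take 100 steps computed alike whose labelled atoms bear over 0.10 e less charge, signs aside, at the transition state: acetonitrile in the conductor-like model lowers the barrier in 31 of them, leaves it about the same in 35 and raises it in 34; this step is among the 34 with the higher barrier; in SMD acetonitrile raises this step's barrier. This step's gas-phase barrier is better taken from ωB97M-V/def2-TZVP, which on the same geometries gives 32.5 kcal/mol.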